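Which bonds are made and broken in `CC(=O)O[C@@H:3]1[O:8][CH:7]=[C:2]1C>>CC(=O)O/[CH:3]=[C:2](\C)[CH:7]=[O:8]`?

The step drawn here, read from left to right, is a four-electron ring opening of a 2H-oxete. O8-C3 breaks, and no bond forms between atoms that were apart in the reactant. C7-C2 drops to a single bond, C2-C3 rises to a double bond, and O8-C7 rises to a double bond. The reactant is a four-membered ring of C3, O8, C7 and C2, with its double bond between C7 and C2. C3 is a stereocentre bearing a hydrogen and the oxygen of the acetate group; C2 bears a methyl group, and C7 a hydrogen. The product is an open chain: C7 is an aldehyde carbon bound to C2, and C3 is an alkene carbon bearing the acetate oxygen. O8 ends as the carbonyl oxygen on C7 alone.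

A barrier is counted from the reactant at its lowest located minimum; no structure was relaxed in a solvent model: each such model acts on the gas-phase geometries as they are; all barriers rest on electronic energies from B3LYP-D3(BJ)/def2-SVP. This step's barrier is 18.0 kcal/mol in the gas phase and 17.1 kcal/mol in a conductor-like polarizable continuum model of acetonitrile: the change of medium shifts the barrier by -0.9 kcal/mol. In the class as counted, 318 steps, the shift of the barrier has -1.7 kcal/mol as its median and -2.4 kcal/mol to -0.8 kcal/mol as the span of eight in ten; this step belongs to those counted and lies within that span. Where a further step of this class comes in, the barrier in the conductor-like model of acetonitrile is estimated as the one in the gas phase less 1.7 kcal/mol, plus or minus 0.9 kcal/mol (so far does the span reach from its median); such a margin leaves the continuum model's own error aside; more than half of the median shift is margin here (0.9 kcal/mol of 1.7 kcal/mol): the direction carries to a further step, the size much less so. With this step's own numbers the rule reads 18.0 kcal/mol less 1.7 kcal/mol, or 16.3 kcal/mol; computed in the conductor-like model of acetonitrile, the barrier is 17.1 kcal/mol, so that 0.8 kcal/mol lies between the two, inside the margin; the barrier in the gas phase, left as it is, lies 0.9 kcal/mol from the value computed in the conductor-like model of acetonitrile.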